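A: The forecaster thought of one exchange across a central pair of carbons on seeing `C[CH:6](O)[CH:2](O)[CH:1](C)[O:3]O>>C[CH:6](O)[CH:1](C)[CH:2](O)[O:3]O`.

B: Read the exchange off the drawing for me.

A: C1-O3 breaks and C2-O3 forms, so the hydroperoxy oxygen O3 moves from C1 to C2. C2-C6 breaks and C1-C6 forms, so C6, the carbinol carbon with its methyl and hydroxyl, moves from C2 to C1. C1 keeps its methyl group and C2 keeps its hydroxyl group.

B: What did the forecaster build on that?

A: It pictured C1, C2, O3 and C6 as a four-centre array. It reasoned that both migrating bonds would be partly made and partly broken at the saddle point.

B: And the cost of such an array?

A: The forecaster argued that two bonds would weaken at once with no good delocalization to compensate. It expected O3 to migrate more easily than C6, with lone pairs that could bridge. It thought the methyl on C1 and the hydroxyl on C2 would trim the cost somewhat by stabilizing positive charge at those carbons.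

B: Where on the path did it put the saddle point?

A: It judged the step to be close to neutral. It reasoned that the product carbon bearing both hydroxyl and hydroperoxy would gain some stabilization from its two oxygen substituents. It concluded that the saddle point should lie near the midpoint.

B: And the lengths there?

A: The forecaster assumed that C1-C6 would span a large bridging distance. It expected C1-O3 to be the shorter of the two by nature.

B: Now the calculation. What does the saddle point look like?

A: The reacting atoms form a ring of four atoms there, and the calculation assigns the structure a single imaginary frequency of 615i cm-1.

B: Take the new carbon-carbon bond.

A: The path ends at a C1-C6 distance of 1.55 Å at the product end of the path, and the optimised structure has a C1-C6 distance of 2.26 Å at the transition state. The forecast of 2.15 Å for C1-C6 was 0.11 Å too short, which counts as a hit.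

B: The bond that O3 leaves?

A: It starts from a C1-O3 distance of 1.43 Å at the reactant end of the path, and the saddle point has a C1-O3 distance of 2.26 Å at the transition state. The forecast of 2.05 Å for C1-O3 was 0.21 Å too short.

B: The remaining pair?

A: The computed geometry has a C2-C6 distance of 2.15 Å and a C2-O3 distance of 2.43 Å.

B: How far have the four bonds come?

A: By bond order is meant the Wiberg bond order in the IAO basis, by charge the IAO charge, at B3LYP-D3(BJ)/def2-SVP. For the carbon-carbon pair the saddle point carries a C1-C6 bond order of 0.31 at the transition state and a C2-C6 bond order of 0.31. For the carbon-oxygen pair it carries a C1-O3 bond order of 0.19 and a C2-O3 bond order of 0.07. Among the bonds that break, C1-O3 stands at 82% of its change in bond order, and C2-C6 stands at 68% of its change in bond order. Among the new bonds, C1-C6 stands at 32% of its change in bond order, and C2-O3 stands at 6% of its change in bond order. On average the four forming and breaking bonds stand at 47% of their change in bond order. The blind forecast that the transition state would be central holds: this is a central transition state.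

B: Which bonds are moving at the saddle point?

A: Of the stretching of the four forming and breaking bonds in the imaginary mode, C1-O3 makes up 36%, and of the stretching of the four forming and breaking bonds in the imaginary mode, C1-C6 makes up 35%. Along the path the bonds change in one stage, and along the path C1-O3 changes before C2-O3.

B: What separates the two ends of the path?

A: What follows is electronic energy at ωB97M-V/def2-TZVP on geometries from B3LYP-D3(BJ)/def2-SVP in the gas phase wherever nothing else is named, with each barrier counted from the minimum at the reactant end of the path. Between the two ends the calculation places a -5.4 kcal/mol reaction energy in electronic energy between the minima at the two ends of the path at ωB97M-V/def2-TZVP//B3LYP-D3(BJ)/def2-SVP in the gas phase. At this level the step is more downhill than the forecaster's guess of close to neutral.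

B: And the climb to the saddle point?

A: The climb comes out as a barrier of 87.2 kcal/mol in electronic energy above the minimum at the reactant end of the path at ωB97M-V/def2-TZVP//B3LYP-D3(BJ)/def2-SVP in the gas phase. The blind forecast of 52.0 kcal/mol for the barrier in electronic energy above the minimum at the reactant end of the path at ωB97M-V/def2-TZVP//B3LYP-D3(BJ)/def2-SVP in the gas phase was 35.2 kcal/mol too low.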